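`C[CH:7]=[C:4]=O.COc1ccccc1[CH:3]=[O:5]>>COc1ccccc1[C@@H:3]1[C@H:7](C)[C:4](=O)[O:5]1`

`C[CH:7]=[C:4]=O.Fc1cc(F)cc([CH:3]=[O:5])c1>>C[C@H:7]1[C:4](=O)[O:5][C@H:3]1c1cc(F)cc(F)c1`

One class holds both reactions shown: taken from left to right as drawn, either one is a [2+2] cycloaddition of a ketene with a carbonyl compound to a beta-lactone.

One group is exchanged between the two structures: the aryl group on C3, which is 2-methoxyphenyl in the 2-methoxyphenyl member and 3,5-difluorophenyl in the 3,5-difluorophenyl member. On the left-hand side of each reaction stand two separate molecules. One is the ketene, with a methyl group on C7 and with C7 doubly bonded to C4. The other is an aromatic aldehyde, whose carbon C3 is doubly bonded to O5. On the right-hand side stands one molecule, the beta-lactone, which has a four-membered ring. Its ring atoms are C3, C7, C4 and O5. Two bonds form: C7-C3 and C4-O5. C7-C4 drops to a single bond, and C3-O5 drops to a single bond. The aryl group is bonded directly to C3, an atom whose bonds change: to the aldehyde carbon on the left-hand side and to a ring carbon of the beta-lactone on the right-hand side. The methoxy group stands on an aromatic carbon next to the one attached to C3; the two fluorine atoms stand on the two aromatic carbons one position further off.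

A reaction energy is, for both members, the difference between the separate, relaxed molecules of the two sides, left-hand side subtracted from right-hand side; a difference of 1.0 kcal/mol or less is too close to call; above that, the lower reaction energy is the more negative or less positive one; neither the level nor the medium changes: each number is a reaction energy at B3LYP-D3(BJ)/def2-SVP in the gas phase; structures are not part of the comparison: reactants and products are those of B3LYP-D3(BJ)/def2-SVP, and so are the harmonic frequencies; free energy is meant at 298.15 K, with each molecule as an ideal gas at 1 atm; two molecules end as one in both reactions: translation and rotation are given up for vibration, a loss of entropy that the free energy counts and the electronic energy does not.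

The 2-methoxyphenyl member has a reaction energy of -31.9 kcal/mol in electronic energy, the 3,5-difluorophenyl member one of -30.7 kcal/mol; the difference comes to 1.2 kcal/mol, and the lower value belongs to the 2-methoxyphenyl member.

Taken in free energy, the reaction energy is -14.1 kcal/mol in the 2-methoxyphenyl member's case and -13.1 kcal/mol in the 3,5-difluorophenyl member's, 1.0 kcal/mol from each other: no lower member is named.

Run the 3,5-difluorophenyl member's reaction forwards and the 2-methoxyphenyl member's backwards, on paper: the energy of that exchange is the 3,5-difluorophenyl member's reaction energy less the 2-methoxyphenyl member's.

From electronic energy to free energy, +17.8 kcal/mol is the shift of the 2-methoxyphenyl member's reaction energy and +17.6 kcal/mol that of the 3,5-difluorophenyl member's; the difference was +1.2 kcal/mol and becomes +1.0 kcal/mol: a change of 0.2 kcal/mol.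

For this class the count runs over 461 pairs, which draw on 357 reactions: this change of the kind of energy shifts a reaction energy by 18.1 kcal/mol and the difference within a pair by 0.3 kcal/mol, median sizes; in eight pairs out of ten the difference changes by at most 0.7 kcal/mol; 393 pairs can be ranked in electronic energy, and in free energy the ranking is unchanged in 378, reversed in none and lost, as too close, in 15; this pair is part of that count.

For one more pair from the class, take the difference as it stands in electronic energy and use that value in free energy: eight pairs out of ten stay within 0.7 kcal/mol; in 378 of the 393 ranked pairs the lower member stays the same; one reaction energy alone shifts by 18.1 kcal/mol in the median, at least double the 0.3 kcal/mol of a difference; what is measured is the change of the kind of energy, not the error of the harmonic treatment.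

Carried over unchanged, this pair's difference would be off by 0.2 kcal/mol, within the 0.7 kcal/mol allowed; the ranking that can be given in electronic energy, with the 2-methoxyphenyl member lower, is too close to call in free energy.

How often such an estimate holds was counted on some computed cases of the class; for further cases it may hold less often.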